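Question: what is the barrier of the step `c1csc([C:4]#[N+:9][O-:3])c1.COC(=O)[C:1](Br)=[CH2:8]>>COC(=O)[C@@:1]1(Br)[C:4](c2cccs2)=[N:9][O:3][CH2:8]1`, and how far does its value depend on the kind of energy and on the point from which it is counted?

As drawn, a thiophene ring sits on C4, and C4 leads into the chain C4, N9, O3, with a formal positive charge on N9 and a formal negative charge on O3. In the alkene, C1 carries a bromine atom and the methyl ester group, while C8 is a methylene end. C4-C1 and O3-C8 form, C1-C8 drops to a single bond, C4-N9 drops to a double bond, and a ring of five atoms closes through C1, C4, N9, O3 and C8.

The step drawn here, read from left to right, is a 1,3-dipolar cycloaddition of a nitrile oxide to an alkene.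

Three questions are open. How high is this saddle point in bare electronic energy? Where does it stand in each further kind of energy? What becomes of the count when the zero moves from the separated molecules to the complex?

What follows is electronic energy at ωB97M-V/def2-TZVP on geometries from B3LYP-D3(BJ)/def2-SVP in the gas phase, with each barrier counted from the separated molecules, wherever nothing else is named. The calculation assigns the step a 9.5 kcal/mol barrier in electronic energy above the separated molecules at ωB97M-V/def2-TZVP//B3LYP-D3(BJ)/def2-SVP in the gas phase. With zero-point energy included, the step has a 10.2 kcal/mol barrier in electronic energy with zero-point energy above the separated molecules at ωB97M-V/def2-TZVP//B3LYP-D3(BJ)/def2-SVP in the gas phase. In enthalpy, it has a 9.8 kcal/mol barrier in enthalpy above the separated molecules at ωB97M-V/def2-TZVP//B3LYP-D3(BJ)/def2-SVP in the gas phase. Free energy comes next, and here the step has a 23.8 kcal/mol barrier in free energy (harmonic, 1 atm) above the separated molecules at ωB97M-V/def2-TZVP//B3LYP-D3(BJ)/def2-SVP in the gas phase. Going from electronic energy to free energy (harmonic, 1 atm) at B3LYP-D3(BJ)/def2-SVP in the gas phase raises the barrier, counted from the separated molecules, by 14.3 kcal/mol.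

The treatment of low modes after Grimme gives each vibration an entropy between that of a harmonic oscillator and that of a free rotor, closer to the rotor the softer the vibration, and it keeps zero-point energy and enthalpy harmonic. With this treatment the step has a 24.7 kcal/mol barrier in free energy (low modes after Grimme, 1 atm) above the separated molecules at ωB97M-V/def2-TZVP//B3LYP-D3(BJ)/def2-SVP in the gas phase. The standard state is the last choice to change. There the harmonic treatment yields a 21.9 kcal/mol barrier in free energy (harmonic, 1 M) above the separated molecules at ωB97M-V/def2-TZVP//B3LYP-D3(BJ)/def2-SVP in the gas phase. The low-mode treatment yields a 22.8 kcal/mol barrier in free energy (low modes after Grimme, 1 M) above the separated molecules at ωB97M-V/def2-TZVP//B3LYP-D3(BJ)/def2-SVP in the gas phase.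

From where else can the count start? The complex of the two partners is the second zero, and from it the step has a 16.7 kcal/mol barrier in electronic energy above the complex of the two partners at ωB97M-V/def2-TZVP//B3LYP-D3(BJ)/def2-SVP in the gas phase. How far apart do the two zeros lie? Counted from the complex of the two partners the barrier in electronic energy at B3LYP-D3(BJ)/def2-SVP in the gas phase is 10.1 kcal/mol higher than counted from the separated molecules. The depth of the complex is no sharp number here: in a double-zeta basis close partners borrow each other's basis functions, and that lowers both the complex and the transition state by a few kcal/mol against the separated molecules.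

Where does the step lead? The path shows a -31.1 kcal/mol reaction energy in electronic energy between the minima at the two ends of the path at B3LYP-D3(BJ)/def2-SVP in the gas phase. The path also shows a -39.6 kcal/mol reaction energy in electronic energy between the minima at the two ends of the path at ωB97M-V/def2-TZVP//B3LYP-D3(BJ)/def2-SVP in the gas phase.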